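What did a forecaster working from the structures alone make of the step `c1(ccccc1)COCc1c(c(c(O)c(CC)c1)O)[CH:7]=[O:9].C1CC[C:2](=[CH:6]C1)[N:11]1[C@H]([C:3]([OH:8])=O)CCC1>>C1CCC/[C:2]([C@@H:6]1[C@H:7](c1c(cc(c(c1O)O)CC)COCc1ccccc1)[OH:9])=[N+:11]1\[C@@H](CCC1)[C:3]([O-:8])=O`, and what does the calculation give for the barrier and the bond lengths at the transition state?

The forecaster pictured a compact cyclic arrangement with C6 attacking C7 and the acid of the proline unit handing H8 from O8 to O9. The forecaster judged the aldehyde a weaker electrophile than a simple aliphatic one because the ring hydroxyl groups and the alkyl group would donate into the carbonyl (a mistake in the case of the meta hydroxyl group, which is not conjugated with the carbonyl). It reasoned that the ortho hydroxyl group would offset this in part by polarising the carbonyl. The forecaster assumed a reactant pair with the acid already held at the carbonyl, and it reasoned that part of that stabilisation would be lost at the saddle point. From these points it concluded on a definite barrier. The forecaster expected C7-C6 to be fairly advanced and to stay long at the transition state. It argued that H8 should stand near or past the midpoint because the alkoxide would be a strong base as it forms and the carboxylate a good leaving partner. The forecaster expected O9-H8 to be stretched from a normal hydroxyl bond and clearly bonding.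

Now let us read the drawing itself. In the substrate, C7 is the aldehyde carbon, doubly bonded to O9. In the cyclohexanone proline enamine, N11 is bonded to C2, C2 is doubly bonded to C6, and H8 sits on O8 of the acid group. Two bonds form, C7-C6 and O9-H8, and one breaks, H8-O8. Between the drawn reactants and the drawn product, C2-C6 turns into a single bond, N11-C2 becomes double, and C7-O9 turns into a single bond.

In kind, the step is an addition of a proline enamine to an aldehyde.

Values are gas-phase electronic energy, measured from the complex of both partners, save where noted. The neural network potential OrbMol v2 gave the geometries and energies.

So, to your first question: the step comes out with a 9.2 kcal/mol barrier. The blind forecast of 12.0 kcal/mol for the barrier came out 2.8 kcal/mol too high. For the energy of the whole step, there is a reaction energy that comes to -7.6 kcal/mol from the first minimum to the last. The barrier comes from one starting conformer.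

Next, the new carbon-carbon bond. The optimised saddle point shows a C7-C6 distance of 2.01 Å at the transition state. The forecast of 2.00 Å for C7-C6 ended up 0.01 Å too short. The product has, for comparison, C7-C6 at 1.57 Å in the path's last minimum.

To see the bonds around it, one more convention helps: GFN2-xTB provided the Wiberg bond orders. The saddle point carries a bond order of 0.41 for C7-C6 at the saddle, beside a bond order of 1.33 for C2-C6 and a bond order of 1.37 for N11-C2. The carbonyl and the carboxyl group show a bond order of 1.43 for C7-O9 and a bond order of 1.25 for O8-C3.

That leaves the proton, with a bond to each oxygen to look at. Its two bonds carry a bond order of 0.64 for H8-O8 and a bond order of 0.19 for O9-H8. The reactant side has H8-O8 measuring 0.98 Å at the path's reactant end, and the product side has O9-H8 measuring 0.99 Å at the path's end. O9-H8 in the transition structure, 1.44 Å, is longer than H8-O8, 1.05 Å. The blind forecast of 1.20 Å for O9-H8 in the transition state ended up 0.24 Å too short. The potential stands in for ωB97M-V/def2-TZVPD. The energy of the saddle point was lowered by three tenths of a kcal/mol, a correction fitted to DFT on similar steps.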